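Which bonds have to be made and broken in `C1[CH:1]=[CH:9][CH:8]=[CH:4]1.CC(=O)[C:5]#[C:6]C(F)(F)F>>CC(=O)[C:5]1=[C:6](C(F)(F)F)[C@H:4]2C[C@@H:1]1[CH:9]=[CH:8]2`? Read the labels: C1-C5 and C4-C6 are the two new bonds. What else do you see changing? C1-C9 drops to a single bond, C8-C4 drops to a single bond, and C9-C8 rises to a double bond. C5-C6 is drawn triple on the left and double on the right. Where are the groups? C5 carries the acetyl group and C6 carries the trifluoromethyl group, on both sides of the arrow, and C1 and C4 stay linked through the methylene carbon.

As drawn, from left to right, this step is a Diels-Alder reaction with an alkyne as the dienophile. Turning an acyl group about its bond to the alkyne carbon can give more than one saddle point, and only one of them is given here, so its barrier is not shown to be the lowest; in a check of twelve reactions of ester and ketone alkynes (b3lyp-d3bj with def2-svp, three starts each, one group turned) two or three were found, the next about as high as the lowest on ten.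

You find this saddle point at B3LYP-D3(BJ)/def2-SVP in gas phase, and there the reacting atoms form a ring of six atoms. The saddle point and the minima on both sides were optimised at that level, and each other level you meet below is a single point on those structures. What is open? How high is the barrier, what is the reaction energy, and by how much does the barrier differ from one level to another?

Energies are given in electronic energy at B3LYP-D3(BJ)/def2-SVP in the gas phase and a barrier is counted from the separated molecules, unless something else is named. Start at the geometry's own level. The calculation gives this step a 2.5 kcal/mol barrier at B3LYP-D3(BJ)/def2-SVP in the gas phase, in electronic energy, above the separated molecules. For the whole step you get a -46.4 kcal/mol reaction energy at B3LYP-D3(BJ)/def2-SVP in the gas phase, in electronic energy, between the separate, relaxed molecules of the two sides.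

Now the other levels, one at a time. Begin with B3LYP/def2-SVP, which keeps the basis set of the geometry's own level. Here the step has a 12.0 kcal/mol barrier at B3LYP/def2-SVP//B3LYP-D3(BJ)/def2-SVP in the gas phase, in electronic energy, above the separated molecules. You read a -36.7 kcal/mol reaction energy at B3LYP/def2-SVP//B3LYP-D3(BJ)/def2-SVP in the gas phase, in electronic energy, between the separate, relaxed molecules of the two sides for the two sides. Going from B3LYP-D3(BJ)/def2-SVP to B3LYP/def2-SVP//B3LYP-D3(BJ)/def2-SVP, in electronic energy in the gas phase, raises the barrier, counted from the separated molecules, by 9.5 kcal/mol.

What about another basis set? Take B3LYP/6-31G(d). This time the step shows an 11.0 kcal/mol barrier at B3LYP/6-31G(d)//B3LYP-D3(BJ)/def2-SVP in the gas phase, in electronic energy, above the separated molecules. Beside it stands a -37.3 kcal/mol reaction energy at B3LYP/6-31G(d)//B3LYP-D3(BJ)/def2-SVP in the gas phase, in electronic energy, between the separate, relaxed molecules of the two sides. Going from B3LYP-D3(BJ)/def2-SVP to B3LYP/6-31G(d)//B3LYP-D3(BJ)/def2-SVP, in electronic energy in the gas phase, raises the barrier, counted from the separated molecules, by 8.5 kcal/mol.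

And another functional? Take ωB97X-D/def2-SVP, again with the basis set of the geometry's own level. The step now comes with a 6.6 kcal/mol barrier at ωB97X-D/def2-SVP//B3LYP-D3(BJ)/def2-SVP in the gas phase, in electronic energy, above the separated molecules. For the two sides you have a -51.7 kcal/mol reaction energy at ωB97X-D/def2-SVP//B3LYP-D3(BJ)/def2-SVP in the gas phase, in electronic energy, between the separate, relaxed molecules of the two sides. Going from B3LYP-D3(BJ)/def2-SVP to ωB97X-D/def2-SVP//B3LYP-D3(BJ)/def2-SVP, in electronic energy in the gas phase, raises the barrier, counted from the separated molecules, by 4.1 kcal/mol.

One level remains, M06-2X/def2-TZVP, with a functional and a basis set of its own. You write down an 8.6 kcal/mol barrier at M06-2X/def2-TZVP//B3LYP-D3(BJ)/def2-SVP in the gas phase, in electronic energy, above the separated molecules for the step. Next to it goes a -41.5 kcal/mol reaction energy at M06-2X/def2-TZVP//B3LYP-D3(BJ)/def2-SVP in the gas phase, in electronic energy, between the separate, relaxed molecules of the two sides. Going from B3LYP-D3(BJ)/def2-SVP to M06-2X/def2-TZVP//B3LYP-D3(BJ)/def2-SVP, in electronic energy in the gas phase, raises the barrier, counted from the separated molecules, by 6.1 kcal/mol.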